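In `CC[C:5]#[N+:7][N-:3]C.c1ccc([C:6]#[CH:4])nc1>>CC[c:5]1[n:7][n:3](C)[cH:4][c:6]1-c1ccccn1` the bonds that have to be made are C5-C6 and N3-C4. As drawn, from left to right, this step is a 1,3-dipolar cycloaddition of a nitrile imine to an alkyne. The left side holds two molecules. The nitrile imine `CC[C:5]#[N+:7][N-:3]C` is a chain of the three atoms C5, N7 and N3. C5 carries an ethyl group and is joined by a triple bond to N7, which bears the formal positive charge; N7 is joined by a single bond to N3, which bears the formal negative charge and a methyl group. The alkyne `[CH:4]#[C:6]c1ccccn1` has the triple bond C6-C4: C6 is bonded to a pyridine ring at the ring carbon next to the ring nitrogen, and the end carbon C4 carries one hydrogen. The right side holds one molecule, the pyrazole `CC[c:5]1[n:7][n:3](C)[cH:4][c:6]1-c1ccccn1`, a five-membered ring of C5, N7, N3, C4 and C6 with no formal charges. No bond is gone outright: C5-N7 and C6-C4, triple on the left, stand as ring bonds on the right. The new bond C5-C6 joins the carbon with the ethyl group to the carbon with the pyridine ring, and the new bond N3-C4 joins the methylated nitrogen to the carbon with the hydrogen. One set of geometries, optimised at B3LYP-D3(BJ)/def2-SVP, serves both levels; a reaction energy is the difference between the separate, relaxed molecules of the two sides; all energies are electronic energies in the gas phase. For this step the calculation gives a reaction energy of -107.5 kcal/mol at B3LYP/def2-SVP and of -115.6 kcal/mol at B3LYP-D3(BJ)/def2-SVP; that is a shift of -8.1 kcal/mol. Among the 384 steps counted for this class, the shift has its median at -7.7 kcal/mol; -9.7 kcal/mol to -5.3 kcal/mol holds eight of ten; among those counted, this step lies inside that span. On a further step of the class, the reaction energy at B3LYP-D3(BJ)/def2-SVP is estimated as the one at B3LYP/def2-SVP less 7.7 kcal/mol, with a margin of 2.4 kcal/mol, that span's farthest reach from its median; the margin tells how well the one level can stand in for the other in this class, not how accurate either is. Applied to this step, the rule turns -107.5 kcal/mol into -115.2 kcal/mol (less 7.7 kcal/mol); the calculation at B3LYP-D3(BJ)/def2-SVP has -115.6 kcal/mol; the two values lie 0.4 kcal/mol apart, inside the margin.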